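How high is the barrier of the step `C/[C:9](O)=[C:4](\O)[C:1]([CH:3]=O)=[CH2:6]>>C[C:9](O)([CH:3]=O)[C:4](O)=[C:1]=[CH2:6]`, how long are its two partial bonds at the transition state, and where does that transition state lie along the path?

The forecaster could see the structures, the bonds that change, the level and the medium; it saw no number of the calculation. The drawings show this much. In the reactant the formyl carbon C3 is attached to C1, and C1 also carries a double bond to the methylene carbon C6 and a single bond to C4. C4 bears a hydroxyl group and a double bond to C9, and C9 bears a hydroxyl group and a methyl group. In the product the formyl group sits on C9, now a saturated carbon with a methyl group, a hydroxyl group and the formyl group around it. C4, C1 and C6 form an allene unit. C9-C3 forms and C1-C3 breaks, while C4-C1 rises to a double bond and C4-C9 drops to a single bond.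

The forecaster reasoned that the step was a formal sigmatropic migration of the formyl group along a vinyl unit. The forecaster pictured a bridged transition state with C3 roughly equidistant from C1 and C9. Such a shift should be orbitally awkward, so the bonding at the transition state should be weak and both partial bonds should be long. The forecaster thought the formyl group would accept electron density and that the two hydroxyl groups would stabilize the bridged structure. It reasoned that this help should bring the barrier below that of a bare alkyl shift. The forecaster argued that the product traded a conjugated system for an allene and an isolated aldehyde, so the step should be uphill. An uphill step should push the transition state slightly toward the product side. The forecaster concluded that the geometry would be central overall. The forecaster guessed one figure for the barrier and one length for each partial bond.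

The calculation starts with the bond that must break, and the optimised reactant has a C1-C3 distance of 1.48 Å at the reactant end of the path. At the saddle point stands a C1-C3 distance of 1.66 Å at the transition state. The forecast of 2.05 Å for C1-C3 came out 0.39 Å too long.

On the forming side the saddle point has a C9-C3 distance of 1.69 Å. The forecast of 2.15 Å for C9-C3 came out 0.46 Å too long. The optimised product has a C9-C3 distance of 1.53 Å at the product end of the path.

Distances alone leave open how far each bond has changed, so the electron count comes next. The bond orders are of Wiberg's kind, in the IAO basis and the charges are IAO charges, at B3LYP-D3(BJ)/def2-SVP. The saddle point has C9-C3 with a bond order of 0.74 at the transition state and C1-C3 with a bond order of 0.74. Along the carbon chain the calculation has C4-C1 with a bond order of 1.23, C1-C6 with a bond order of 1.81 and C4-C9 with a bond order of 1.00. C9-C3 stands at 79% of its change in bond order, and C1-C3 stands at 31% of its change in bond order. At the transition state, C9-C3 is further along than C1-C3. Along the path the bonds change in one stage. On average the two forming and breaking bonds stand at 55% of their change in bond order at the transition state. The blind forecast that the transition state would be central holds: the saddle point is central.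

That leaves the energies. What follows is electronic energy at ωB97M-V/def2-TZVP on geometries from B3LYP-D3(BJ)/def2-SVP in the gas phase wherever nothing else is named, with each barrier counted from the minimum at the reactant end of the path. Across the whole step the calculation arrives at a reaction energy in electronic energy between the minima at the two ends of the path at ωB97M-V/def2-TZVP//B3LYP-D3(BJ)/def2-SVP in the gas phase that comes to 17.8 kcal/mol. The climb to the saddle point comes out as a barrier of 66.5 kcal/mol in electronic energy above the minimum at the reactant end of the path at ωB97M-V/def2-TZVP//B3LYP-D3(BJ)/def2-SVP in the gas phase. The blind forecast of 39.0 kcal/mol for the barrier in electronic energy above the minimum at the reactant end of the path at ωB97M-V/def2-TZVP//B3LYP-D3(BJ)/def2-SVP in the gas phase came out 27.5 kcal/mol too low.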